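Which of the two new bonds to hydrogen is the longer at the transition state of this step? Here is the reaction as drawn; keep your eye on the labels: `[NH+:7]1([C@@](OC)([O-:6])[C@]2(C[C@H](O)[C@H](O)C([C@@H]2Br)=O)O)CCCC1.c1ccc[c:2](=[O:9])[nH:8]1>>C1CC[N:7](C1)[C@](OC)([C@]1(C[C@H](O)[C@H](O)C([C@@H]1Br)=O)O)[OH:6].[n:8]1[c:2](cccc1)[OH:9]`. The change drawn is a proton relay by way of 2-pyridone that turns a zwitterionic tetrahedral adduct into the neutral form.

What do you see in the substrate? Its central carbon carries a methoxy group, the negatively charged O6 and the positively charged ring nitrogen N7, and N7 bears H7. The fourth bond of that carbon goes to a six-membered ring with hydroxyl groups, a ketone and a bromine atom. What about the pyridone? It holds H8 on its ring nitrogen N8, and the neighbouring C2 carries O9 through a double bond.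

Which bonds have to change? Two bonds form, O6-H8 and H7-O9. Two bonds break, N7-H7 and N8-H8. Each molecule gives up one hydrogen and receives the other. In the product, O6 is a hydroxyl oxygen, N7 is neutral, O9 carries the former H7 and N8 carries no hydrogen.

Now the geometry. You have H8 on N8 and H7 on N7, with N8-H8 measuring 1.05 Å in the path's first minimum and an N7-H7 distance of 1.04 Å in the path's first minimum. Which of these two bonds is the longer at the transition state? N8-H8 at the saddle point, 1.36 Å, is longer than N7-H7, 1.11 Å. And which of the two new bonds, the question you began with? H7-O9 at the saddle point, 1.44 Å, is longer than O6-H8, 1.14 Å.

To weigh how far each bond has changed, take this convention: GFN2-xTB yielded the bond orders, of Wiberg's kind. Around H8 you find a bond order of 0.51 for O6-H8 at the transition state and a bond order of 0.35 for N8-H8. Around H7 you find a bond order of 0.66 for N7-H7 and a bond order of 0.23 for H7-O9. And O9-C2, a double bond as drawn in the pyridone and a single bond in the product? The calculation finds a bond order of 1.36 for O9-C2 at the saddle point.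

What is the barrier, and where does the step come out? A word on the energies: the measure is gas-phase electronic energy, from the minimum on the reactant side, save where noted; at the start of the path the molecules lie together as a single complex. The neural network potential OrbMol v2 yielded both energies and geometries. The climb comes out as a barrier of 5.1 kcal/mol. For the whole step, you get a reaction energy of -1.4 kcal/mol, between the minima at either end, the products staying together as one complex. The barrier belongs to a single starting conformer. The potential was built to copy ωB97M-V with def2-TZVPD. A fit to DFT on steps of this kind lowered the energy of the saddle point by three tenths of a kcal/mol.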